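Study note on one step: `CCc1n(c2c(n1)c[c:8](cn2)[Cl:2])CCCCOc1ccccc1.c1[n-:3]ccc1>>c1cccc(OCCCCn2c(CC)nc3c2nc[c:8](c3)-[n:3]2cccc2)c1.[Cl-:2]`. C8 sits in the six-membered ring of the fused system and carries Cl2. Both ring neighbours of C8 bear a hydrogen, and one of them is bonded to the nitrogen of that six-membered ring. The ethyl group and the phenoxybutyl chain both stand on the five-membered ring, the ethyl group on the carbon between its two nitrogens and the chain on one of those nitrogens. The other partner is the pyrrolide, a five-membered ring whose N3 bears the negative charge. Two bonds change: C8-N3 forms and C8-Cl2 breaks.

What happens here is an attack of an anion on a halogen-bearing aromatic carbon.

The forecaster reasoned that negative charge in the ring could not rest directly on the ring nitrogen. The forecaster expected one saddle point carrying both bond changes. The forecaster judged that pyrrolide would pay a real price to localise charge on N3. That price should put the saddle point late in carbon-nitrogen bond formation, with the carbon-chlorine bond stretched too. The forecaster argued that ion-dipole attraction would keep the electronic energy of the saddle point modest. The forecaster assumed that joining two molecules into one would add a free-energy cost on top.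

OrbMol v2 (a neural network potential) produced structures and energies. For everything below, the scale is gas-phase free energy (low modes treated after Grimme, at 298 K and 1 atm), from the separated molecules, unless noted. Wiberg bond orders and charges are those of GFN2-xTB.

Now the geometry. In the reactant the calculation finds C8-Cl2 at 1.75 Å at the start of the path, and the product has a C8-N3 distance of 1.42 Å at the path's product end. The optimised saddle point has 1.93 Å for C8-N3 and 1.80 Å for C8-Cl2 in the transition structure. On the forming bond, the guess of 1.75 Å for C8-N3 was 0.18 Å too short. The forecast of 2.10 Å for C8-Cl2 ended up 0.30 Å too long. The same structure carries a bond order of 0.42 for C8-N3, next to a bond order of 0.88 for C8-Cl2.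

Which partner gives electrons? The pyrrolide has given up charge at the saddle point, and the substrate has taken up charge at the transition state.

How high is the climb? The calculation arrives at a barrier of 25.0 kcal/mol. The blind forecast of 24.0 kcal/mol for the barrier turned out 1.0 kcal/mol too low. The path was followed from one starting conformer.

And where does the step come out? The two sides stand at a -29.1 kcal/mol reaction energy between the separate, relaxed molecules of both sides. The potential was fitted to ωB97M-V with def2-TZVPD. A correction fitted to DFT on like steps lowered the energy of the saddle point by three tenths of a kcal/mol.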